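`CC[C@@H](/C=C/C(N1c2c(cccc2)CC1)=O)N[C:3]([C:6]1([CH3:7])[CH2:5][CH2:1][O:2][CH2:4][CH2:8]1)=O`

We start at the saturated ring C8-C4-O2-C1-C5-C6, where the oxygen O2 sits across the ring from the quaternary carbon C6. Let us put the whole molecule on the board: `CC[C@@H](/C=C/C(N1c2c(cccc2)CC1)=O)N[C:3]([C:6]1([CH3:7])[CH2:5][CH2:1][O:2][CH2:4][CH2:8]1)=O`. The motion is a tetrahydropyran ring moving out of its chair. We walk round the ring and find methylene groups at C1, C4, C5 and C8, with C1 and C4 bonded to O2, and C5 and C8 bonded to C6. The origin of both energies and geometries is a neural network potential named OrbMol v2. All the substitution sits at C6, which carries the methyl group C7 and the amide carbonyl carbon C3. From C3, the amide nitrogen leads to a stereocentre bearing an ethyl group, and from there an alkene runs to a further amide, whose nitrogen belongs to a benzene-fused ring.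

The drawing gives us connections and leaves the ring's shape open, and we write our questions beside it. How do C3 and C7 stand on the ring at the start? Which form does the ring reach at the end of this step? How far has the puckering gone by the top of the barrier? What does the crossing cost, and does free energy alter the bill?

We take the shapes first, with C6 as our landmark. In the chair, C3 on C6 is axial and C7 on C6 is equatorial. A chair with an axial group need not be the lower of the ring's two chairs. The two minima are a chair and a boat-like form. At the top of the barrier the ring's puckering amplitude comes to 0.57 Å; it is 0.57 Å in the chair and 0.79 Å in the boat-like form.

Now we move to the energy column on the board. The potential stands in for ωB97M-V with def2-TZVPD. We mark our reference line before we write any values. Counting starts at the first minimum, with gas-phase electronic energy, unless said otherwise. The ring crosses a barrier of 8.8 kcal/mol in electronic energy. One starting conformer lies behind the barrier. Adding thermal terms, we write a free energy barrier of 9.5 kcal/mol at 298 K (Grimme's treatment of low modes). The second minimum sits 4.3 kcal/mol above the first in electronic energy. The free energy of the step at 298 K comes to 4.7 kcal/mol. The boat-like form then faces a return barrier of 4.5 kcal/mol in electronic energy. The opposite chair lies beyond this step and was not calculated.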